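The bonds that have to be made and broken in `CO[CH2:3][C@H:1](C)[O:5][C:6](SC)=[S:4]>>CO/[CH:3]=[CH:1]\C.CS[C:6](=[O:5])[SH:4]` are these: H3-S4 forms, while H3-C3 and C1-O5 break. The step drawn here, read from left to right, is a Chugaev elimination.

The reactant, `CO[CH2:3][C@H:1](C)[O:5][C:6](=[S:4])SC`, is a methyl xanthate of a secondary alcohol. The xanthate unit is joined to the carbon skeleton through O5, which links C1 to C6. C6 carries three groups as drawn: O5, the thiocarbonyl sulfur S4, and a methylthio group. C1 is a stereocentre in the reactant, and it bears a methyl group and one hydrogen besides O5 and C3. Next to it stands the methylene carbon C3, which bears the methoxy group and two hydrogens, of which H3 is one.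

In this case, then, the hydrogen that moves stands on a carbon that also carries an ether oxygen, and the carbon that gives up O5 carries a methyl group. The sulfur that receives H3 is S4, and the methylthio group on C6 stays in place through the step, as does the methoxy group on C3.

Three further bonds change their order. C3-C1 rises to a double bond. O5-C6 rises to a double bond. C6-S4 drops to a single bond. At the saddle point the reacting atoms form a ring of six atoms: H3, S4, C6, O5, C1 and C3.

Two products result. One is the enol ether `C/[CH:1]=[CH:3]\OC`, in which C1 and C3 are the two alkene carbons. The methoxy group remains on C3 and the methyl group on C1, and the two groups are drawn cis across the double bond. C1 is no longer a stereocentre there. The other product is the dithiocarbonate `CS[C:6](=[O:5])[SH:4]`, in which C6 carries O5 as a carbonyl oxygen, S4 with H3 attached, and the methylthio group.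

How far a bond has come means the share that it has made of its change in Wiberg bond order between the path's two ends; energies are electronic, at B3LYP-D3(BJ)/def2-SVP, in the gas phase, counted from the minimum at the reactant end of the path. 29.4 kcal/mol is the barrier, -2.4 kcal/mol the reaction energy. The saddle point has H3-S4 at 1.89 Å (bond order 0.27), H3-C3 at 1.22 Å (bond order 0.63) and C1-O5 at 2.15 Å (bond order 0.25). There the three forming and breaking bonds have come 44% of their way on the mean; in its class, 110 steps computed alike, the median is 46% and eight of ten lie between 41% and 50%: this step lies inside that span. Of these steps the half with a reaction energy of +5.0 kcal/mol or under has its saddle points at a median of 44%, the other half at 47%: in this class the bonds have come less far at the saddle points of the less uphill steps; this step is of the less uphill half. Three classes computed alike, in the order of their median reaction energies, each with that median and with the median of how far the bonds have come at its saddle points: 231 steps of the kind a diimide reduction of an alkene: -71.4 kcal/mol, 21%; 54 steps of the kind a transfer of two hydrogens from an amine borane to an imine: -19.8 kcal/mol, 38%; this step's own class, 110 steps: +5.0 kcal/mol, 46%. A next step of this step's class has 5 points to allow for around the class's median: eight of ten or more of its steps keep within that; less far the less uphill that next step is.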